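`CS(=O)(=O)[N:5]=[N+:1]=[N-:3].C[C:8](C)=[CH:7][N+](=O)[O-]`

Same in both reactions: the alkene `C[C:8](C)=[CH:7][N+](=O)[O-]`, with the nitro group on C7 and two methyl groups on C8. Same too: the azide chain N5, N1, N3, and the two bonds that form, N5-C8 and N3-C7. Drawn out for each member, that gives `CS(=O)(=O)[N:5]=[N+:1]=[N-:3].C[C:8](C)=[CH:7][N+](=O)[O-]>>CS(=O)(=O)[N:5]1[N:1]=[N:3][C@H:7]([N+](=O)[O-])[C:8]1(C)C` and `C=CC[N:5]=[N+:1]=[N-:3].C[C:8](C)=[CH:7][N+](=O)[O-]>>C=CC[N:5]1[N:1]=[N:3][C@H:7]([N+](=O)[O-])[C:8]1(C)C`. Reading the drawings, N5-C8 and N3-C7 form, C8-C7 and N5-N1 drop to single bonds, and a five-membered ring closes.

The one change is the group on N5: methylsulfonyl in `CS(=O)(=O)[N:5]=[N+:1]=[N-:3]`, allyl in `C=CC[N:5]=[N+:1]=[N-:3]`. N5 takes on a new bond in this step. The change therefore sits right on a reacting atom, with no spacer between.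

Open questions for myself. What does the swap do to the barrier? Does the N5-C8 distance at the saddle point shift, and does N3-C7 shift with it? How far have the new bonds come, and how evenly? Where does the step end?

Energies now: what follows is electronic energy at ωB97M-V/def2-TZVP on geometries from B3LYP-D3(BJ)/def2-SVP in the gas phase, with each barrier counted from the separated molecules, wherever nothing else is named. On the swap itself, from the methylsulfonyl member to the allyl member the barrier in electronic energy above the separated molecules at ωB97M-V/def2-TZVP//B3LYP-D3(BJ)/def2-SVP in the gas phase goes down by 1.2 kcal/mol, from 18.8 kcal/mol to 17.6 kcal/mol.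

Next the two saddle points, one bond at a time. Start with the bond on the atom that carries the changed group. N5-C8 at the transition state of the methylsulfonyl member, 2.12 Å, is longer than that bond at the transition state of the allyl member, 2.07 Å. The other new bond closes at N3, with N1 between it and N5. N3-C7 at the transition state of the allyl member, 2.18 Å, is longer than that bond at the transition state of the methylsulfonyl member, 2.13 Å. Side by side within each member, N5-C8 at the transition state of the methylsulfonyl member, 2.12 Å, and N3-C7, 2.13 Å, are about the same, and N5-C8 at the transition state of the allyl member, 2.07 Å, is shorter than N3-C7, 2.18 Å.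

A word on terms before going on to bond changes: by bond order is meant the Wiberg bond order in the IAO basis, at B3LYP-D3(BJ)/def2-SVP. How far have the new bonds come on average? The mean share of their change in bond order that the two forming bonds have made at the transition state of the methylsulfonyl member, 36%, and that at the transition state of the allyl member, 36%, are about the same. For the methylsulfonyl member on its own, N3-C7 and N5-C8 are about equally far along at the transition state of the methylsulfonyl member. How evenly do the two bonds change across the pair? The synchronicity at the transition state of the methylsulfonyl member, 0.98, is larger than that at the transition state of the allyl member, 0.91. Placing the saddle point along the path, the transition state is early in both members.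

Final question, where the step ends: the reaction energy in electronic energy between the separate, relaxed molecules of the two sides at ωB97M-V/def2-TZVP//B3LYP-D3(BJ)/def2-SVP in the gas phase for the allyl member, -30.0 kcal/mol, is lower than that for the methylsulfonyl member, -27.1 kcal/mol.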